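`COC(=O)C[C:8]1=[C:9](C(=O)OC)[C@H:3]2O[C@@H:7]1[CH:2]=[CH:6]2`

An ester group sits directly on C9, and a methylene group carrying a further methyl ester sits on C8, in the reaction `COC(=O)C[C:8]1=[C:9](C(=O)OC)[C@H:3]2O[C@@H:7]1[CH:2]=[CH:6]2>>COC(=O)C[C:8]#[C:9]C(=O)OC.o1[cH:3][cH:6][cH:2][cH:7]1`. As drawn, from left to right, this step is a retro-Diels-Alder loss of an alkyne from a 7-oxanorbornadiene to a furan. The reactant `COC(=O)C[C:8]1=[C:9](C(=O)OC)[C@@H:3]2[CH:6]=[CH:2][C@H:7]1O2` is a bicycle with three bridges between the bridgehead carbons C3 and C7: a single oxygen atom, the two-carbon bridge C8-C9, drawn as a double bond, and the two-carbon bridge C6-C2, also drawn as a double bond. C3 is bonded to C9, C6, the bridging oxygen and one hydrogen; C7 is bonded to C8, C2, the bridging oxygen and one hydrogen. C2 and C6 each bear one hydrogen, whereas C8 and C9 bear none and carry their ester-containing groups. Read around its carbon atoms, the skeleton is a six-membered ring of C3, C9, C8, C7, C2 and C6, and the oxygen spans this ring from C3 to C7, which gives two five-membered rings that share the oxygen. Two bonds break, C3-C9 and C7-C8, and one molecule becomes two. C8-C9 rises to a triple bond in the alkyne `COC(=O)[C:9]#[C:8]CC(=O)OC`, where C9 bears its ester directly and C8 bears the methylene group with its ester. C3-C6 and C2-C7 gain double-bond character and C6-C2 drops to a single bond in the furan `[cH:2]1[cH:6][cH:3]o[cH:7]1`, whose ring holds the oxygen between C3 and C7, with one hydrogen on each of the four carbons. Barriers from the reactant at its lowest located minimum, in electronic energy, in the gas phase, on geometries optimised at B3LYP-D3(BJ)/def2-SVP. This step's barrier reads 40.7 kcal/mol at M06-2X/def2-TZVP and 44.8 kcal/mol at ωB97M-V/def2-TZVP, a move by +4.1 kcal/mol. Eight of ten of the 193 steps of its class computed alike show a move between +3.3 kcal/mol and +4.4 kcal/mol, with a median of +3.8 kcal/mol: this step lies inside that span. In eight of ten or more of these steps the class's median, added to the barrier at M06-2X/def2-TZVP, gave the barrier at ωB97M-V/def2-TZVP to within 0.6 kcal/mol: on a next step of the class computed alike allow for that much. This step's own sum, 44.5 kcal/mol, misses its barrier at ωB97M-V/def2-TZVP by 0.3 kcal/mol: within the allowance; taken as it is, the barrier at M06-2X/def2-TZVP misses that at ωB97M-V/def2-TZVP by 4.1 kcal/mol; this step is itself among the 193 steps counted.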